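`[RhH2+:6]<-1<-2(<-[P:4](C)(C)CCC[P:7]1(C)C)(<-[CH:8](=[CH2:2]2)[C@H]1[C@H]([O:1]1)/C=C/C#CC#CC#CC)<-[OH:5]C>>[RhH+:6]<-1(<-[OH:5]C)(<-[P:7](C)(C)CCC[P:4]1(C)C)[C@H:8]([C@@H]1[O:1][C@@H]1/C=C/C#CC#CC#CC)[CH3:2]`

At the far end of the drawn structure a methyl group caps a chain of alkyne units, which runs through an alkene link to an epoxide ring holding O1. The next ring carbon carries the vinyl group C8-C2, and this group sits side-on on Rh6, which also holds H6 and a further hydride. The ligands of Rh6 at the start include bis(dimethylphosphino)propane and methanol. The complex is a cation with one charge, treated without a counterion. The step is a hydride shift from a cationic rhodium dihydride to the end carbon of a bound alkene. The alkene starts lined up with the bond from Rh6 to H6, so no turn is in the barrier. A neural network potential named OrbMol v2 produced the geometries and energies. One arrangement of the ligands was computed.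

The forecaster was given a note on the starting form, the drawing and the kind of step, and no number. It read the metal as a crowded cation in which H6 already lay lined up with the alkene and only had to slide onto C2. It judged hydrides on such a cationic centre strongly activated and the alkene held firmly enough to be polarised, and it therefore looked for a low barrier through a compact saddle point. With hydrogen going to the unhindered C2 and the metal staying on C8, it foresaw a secondary alkyl beside the epoxide, steadied somewhat by the electron-withdrawing ring but strained against the methyl groups on phosphorus. It treated the enynyl chain as a spectator and the chelate ring as flexible enough to follow the motion. Trading a carbon-carbon pi bond and a metal-hydride bond for a strong carbon-hydrogen bond, it reasoned, left an electron-poor metal, partly repaid by an agostic contact or a contact from the epoxide, with methanol still bound and the net change moderately downhill. It also supposed that the metal-hydrogen bond stretched only modestly at the saddle point, the hydrogen remaining strongly held by the metal during transfer.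

OrbMol v2 was fitted to ωB97M-V/def2-TZVPD, and a small network trained at this level on like steps corrected its electronic energies. The electronic energies hold no zero-point energy, and a hydrogen moves in this step. Values are gas-phase electronic energy, measured from the first minimum. The computation yields a climb of 3.0 kcal/mol to the saddle point. The barrier belongs to a single initial conformer. The guess for the barrier, 6.0 kcal/mol, proved 3.0 kcal/mol too high. The same profile carries 5.8 kcal/mol for the reverse step. The end lies 2.8 kcal/mol below the start. On end minus start the forecaster named -7.0 kcal/mol, which is 4.2 kcal/mol too low.

C2-H6 forms, and Rh6-H6 and Rh6-C2 pass into an agostic contact. Rh6-H6 passes from 1.57 Å through 1.62 Å in the transition structure to 1.85 Å. On Rh6-H6 at the transition state the forecaster named 1.70 Å, which is 0.08 Å too long. No length is given for C2-H6 in the transition structure, where the method is less sure. In the product form C2-H6 is 1.18 Å. At the end H6 and C2 are held by Rh6 in an agostic contact that is not drawn. At the saddle point Rh6-C2 measures 2.24 Å; it is 2.25 Å in the reactant form and 2.32 Å in the product form. Rh6-C8 goes from 2.16 Å at the transition state to 2.07 Å in the product form. In the reactant form C8-C2 is 1.38 Å, at the transition state 1.42 Å, in the product form 1.49 Å. The chelate ring follows the transfer through both of its donors. At the saddle point Rh6-P4 stands at 2.32 Å; it is 2.36 Å in the reactant form and 2.23 Å in the product form. Rh6-P7 measures 2.31 Å in the transition state, against 2.27 Å in the reactant form and 2.35 Å in the product form. Methanol on Rh6 carries H5, and the epoxide ring carries O1. The contact H5···O1 comes to 1.9 Å at the transition state, against 1.9 Å in the reactant form and 1.8 Å in the product form.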